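`CC[CH:4]=[N+:8]=[N-:1].CCO[C:9]#[CH:3]>>CCO[C:9]1=[CH:3][N:1]=[N:8][C@H:4]1CC`

`CC[CH:4]=[N+:8]=[N-:1].CC(C)[C:9]#[CH:3]>>CC[C@H:4]1[N:8]=[N:1][CH:3]=[C:9]1C(C)C`

Read from left to right, both reactions drawn here are of one class: each is a 1,3-dipolar cycloaddition of a diazo compound to an alkyne.

Single change: the ethoxy member has an ethoxy group on C9, bound through its oxygen, and the isopropyl member has an isopropyl group on C9, bound through its central carbon. C9 is an alkyne carbon and gains a bond in the reaction: the changed group sits directly on a reacting atom. The other alkyne carbon, C3, carries a hydrogen. The diazo compound is identical in both members. Its C4 bears an ethyl group and one hydrogen and is doubly bonded to N8, which is doubly bonded to the terminal N1. N8 has the formal positive charge, N1 the formal negative one. In both reactions two bonds form: C4-C9 and N1-C3. C4-N8 drops to a single bond, and C9-C3 goes from a triple bond to a double bond. Each product is a neutral ring of five atoms running C4, N8, N1, C3, C9, with a double bond between the two nitrogens. C4 keeps its ethyl group and hydrogen; C9 keeps the ethoxy or isopropyl group.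

The geometries come from B3LYP-D3(BJ)/def2-SVP for both kinds of energy, the harmonic frequencies from the same level; gaps of 1.0 kcal/mol or less are left uncalled; the numbers compared are barriers at B3LYP-D3(BJ)/def2-SVP in the gas phase; the two barriers have the same kind of zero: the separated molecules; 298.15 K and 1 atm, ideal gas, are the conditions of the free energies; at the saddle point the two molecules move as one: of two molecules' translation and rotation only one molecule's is left, and the free energy counts that loss where the electronic energy does not.

The ethoxy member's barrier stands at 9.3 kcal/mol and the isopropyl member's at 12.3 kcal/mol in electronic energy; the gap is 3.0 kcal/mol, and the lower barrier is the ethoxy member's.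

The barriers in free energy are 22.8 kcal/mol for the ethoxy member and 25.8 kcal/mol for the isopropyl member; the gap is 3.0 kcal/mol, and the lower barrier is the ethoxy member's.

With the change of the kind of energy the ethoxy member's barrier moves by +13.5 kcal/mol and the isopropyl member's by +13.5 kcal/mol: taken as the isopropyl member's barrier less the ethoxy member's, the gap is +3.0 kcal/mol before the change and after, the same to the tenth.

With 327 pairs of 313 reactions of this class counted, a gap moves by 0.6 kcal/mol in the median where a barrier moves by 12.8 kcal/mol (sizes alone), and by 1.1 kcal/mol or less in eight pairs of ten; among the 226 pairs with a called gap in electronic energy the order is the same in free energy for 196, the other way round for none and too close to call for 30; the count takes in this pair too.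

If a further pair of this class is in question, the gap in electronic energy carries over to free energy as it is, within 1.1 kcal/mol in eight cases of ten; against a gap's 0.6 kcal/mol, a barrier's own median move is 12.8 kcal/mol: twice as much or more; how true the harmonic treatment is lies outside these numbers.

Here the gap moves by 0.0 kcal/mol, which is within the allowance of 1.1 kcal/mol; and the order stands: the lower barrier is the ethoxy member's in electronic energy and in free energy.

How often such an estimate holds was counted on some computed cases of the class; for further cases it may hold less often.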